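On the sulfine side of `C[C:4](C)=[S+:8][O-:3].c1cc([C:6]#[CH:2])co1>>C[C:4]1(C)[S:8][O:3][CH:2]=[C:6]1c1ccoc1`, two methyl groups sit on C4, the neighbouring S8 carries the positive formal charge, and O3 carries the negative one. On the alkyne side, C6 bears a furan ring, joined through a beta carbon of that ring, and C2 at the open end of the triple bond bears one hydrogen.

The step drawn here, read from left to right, is a 1,3-dipolar cycloaddition of a sulfine (a thiocarbonyl oxide) to an alkyne.

The sulfine `C[C:4](C)=[S+:8][O-:3]` is a short unit of C4, S8 and O3, with C4-S8 drawn as a double bond. The alkyne `[CH:2]#[C:6]c1ccoc1` holds its triple bond between C6 and C2. The product `C[C:4]1(C)[S:8][O:3][CH:2]=[C:6]1c1ccoc1` is a neutral five-membered ring made up of C4, S8, O3, C2 and C6.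

Two bonds are new on the product side. C4-C6 forms between the sulfine carbon and the alkyne carbon that bears the furan ring, and O3-C2 forms between the sulfine oxygen and the alkyne carbon that bears the hydrogen. No bond is gone as drawn. C4-S8 drops to a single bond, and C6-C2 drops to a double bond. The product drawing shows no formal charge on S8 or O3. In the ring, C4 is bonded to S8 and C6 besides its methyl groups, and the double bond C6-C2 has the furan ring at one end and the hydrogen at the other.

Only the level of the energy changes: the geometries are those of B3LYP-D3(BJ)/def2-SVP; a reaction energy is the difference between the separate, relaxed molecules of the two sides; the comparison is of electronic energies in the gas phase. From B3LYP-D3(BJ)/def2-SVP to ωB97M-V/def2-TZVP this step's reaction energy goes from -57.3 kcal/mol to -45.7 kcal/mol: the reaction energy shifts by +11.6 kcal/mol. Within the class, over 679 counted steps, shifts run from +9.0 kcal/mol to +13.7 kcal/mol in eight cases of ten, with a median of +11.6 kcal/mol; among those counted, this step lies inside that span. With a further step of this class in hand, its reaction energy at B3LYP-D3(BJ)/def2-SVP plus 11.6 kcal/mol stands for the one at ωB97M-V/def2-TZVP; the margin is 2.6 kcal/mol, that span's farthest reach from its median; the margin tells how well the one level can stand in for the other in this class, not how accurate either is. Worked on this step, -57.3 kcal/mol plus 11.6 kcal/mol makes -45.7 kcal/mol: the value at ωB97M-V/def2-TZVP, to the tenth.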